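`C[C:6]#[N+:3][CH2-:2].CC(C)N(C)[C:7]#[N:8]>>CC(C)N(C)[C:7]1=[N:8][CH2:2][N:3]=[C:6]1C`

`[CH:6]#[N+:3][CH2-:2].CC(C)N(C)[C:7]#[N:8]>>CC(C)N(C)[C:7]1=[N:8][CH2:2][N:3]=[CH:6]1`

One class holds both reactions shown: taken from left to right as drawn, either one is a 1,3-dipolar cycloaddition of a nitrile ylide to a cyano group.

The methyl member and the hydrogen member share one partner on the left-hand side: a cyano group, C7 triple-bonded to N8, with C7 attached to a nitrogen that bears a methyl group and an isopropyl group. The other molecule on the left-hand side is in each case a nitrile ylide, in which a methylene end, C2, with a formal negative charge, is bonded to N3, with a formal positive charge, and N3 is triple-bonded to C6. The right-hand side of each reaction is one uncharged molecule with a five-membered ring of C7, N8, C2, N3 and C6. Two bonds are new there: C6-C7 and C2-N8 form. No link between two atoms is gone. C7-N8 is a triple bond on the left-hand side and a double bond on the right-hand side, the triple bond of the ylide likewise stands as a ring double bond, and both formal charges are gone. The one group that is changed is the substituent on C6: a methyl group in the methyl member, a hydrogen atom in the hydrogen member. On both sides it sits directly on C6, an atom of the new bond C6-C7; on the right-hand side C6 is a ring carbon between C7 and N3.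

Right-hand side less left-hand side, taken between the separate, relaxed molecules of the two sides: that is either member's reaction energy; lower means further towards the negative; at 1.0 kcal/mol or less apart, two reaction energies are too close to call; structures are not part of the comparison: reactants and products are those optimised at B3LYP-D3(BJ)/def2-SVP for both levels; the four reaction energies are electronic energies, computed for the gas phase. At B3LYP/def2-SVP the reaction energy of the methyl member is -60.2 kcal/mol and that of the hydrogen member -63.1 kcal/mol; the two differ by 2.9 kcal/mol, with the hydrogen member the lower. The methyl member's reaction energy at B3LYP-D3(BJ)/def2-SVP amounts to -67.1 kcal/mol, the hydrogen member's to -68.3 kcal/mol: the hydrogen member is lower in reaction energy by 1.2 kcal/mol. Subtracting the methyl member's reaction energy from the hydrogen member's gives the energy of a formal exchange: the hydrogen member's reaction forwards, the methyl member's backwards. The methyl member's reaction energy shifts by -6.9 kcal/mol between B3LYP/def2-SVP and B3LYP-D3(BJ)/def2-SVP; the hydrogen member's shifts by -5.2 kcal/mol; with its sign, the difference is -2.9 kcal/mol before and -1.2 kcal/mol after the change, 1.7 kcal/mol apart. For this class the count runs over 38 pairs, which draw on 30 reactions: a pair's difference changes by a median of 0.9 kcal/mol, against 6.1 kcal/mol for a reaction energy alone, both as sizes; in eight pairs out of ten the change is 1.8 kcal/mol or less; for the 31 pairs that can be ranked at B3LYP/def2-SVP, the ranking at B3LYP-D3(BJ)/def2-SVP is the same in 21, reversed in 1 and too close to call in 9; this pair is part of that count. For a pair of the class that was not counted, carry the difference at B3LYP/def2-SVP over unchanged; eight times out of ten the difference at B3LYP-D3(BJ)/def2-SVP lies within 1.8 kcal/mol of that; the lower member stays the lower in 21 of 31 pairs that can be ranked; one reaction energy alone shifts by 6.1 kcal/mol in the median, at least double the 0.9 kcal/mol of a difference; the accuracy of either level is not what these counts test. For this pair the rule is off by 1.7 kcal/mol, a miss within the 1.8 kcal/mol that covers eight pairs in ten; the ranking is the same both times: the hydrogen member lies lower at B3LYP/def2-SVP and at B3LYP-D3(BJ)/def2-SVP.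

How often such an estimate holds was counted on some computed cases of the class; for further cases it may hold less often.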